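`[Cl:9][C:7][Cl:2].CN(C)C(=O)[C:5](C)=[CH2:6]`

Let us start with what sits on the reacting atoms. C5 carries a methyl group and the dimethylamide group, C6 is a plain methylene end, and the carbene carbon C7 bears the two chlorines Cl2 and Cl9. On the board we write the step as `[Cl:9][C:7][Cl:2].CN(C)C(=O)[C:5](C)=[CH2:6]>>CN(C)C(=O)[C@:5]1(C)[C@:7]([Cl:9])([Cl:2])[CH2:6]1`.

As drawn, from left to right, this step is an addition of a singlet carbene to an alkene (cyclopropanation).

From the drawing we read that C7-C6 and C7-C5 form, and that C6-C5 drops to a single bond. The product carries a three-membered ring.

Let us begin with what one would expect from these structures alone. The forecaster reasoned that the two chlorines would feed lone pairs into the empty orbital of the carbene and blunt its reactivity. It reasoned that the methyl group on C5 should help the attack, and that the dimethylamide group should work against it. The forecaster judged that the two groups on C5 would make the approach harder than at a simple terminal alkene. It reasoned that trading one pi bond for two new sigma bonds would pay for the ring and for the lost stabilisation of the carbene. The forecaster expected the balance to favour the product.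

Now we need numbers. To fix our terms, unless something else is named, an energy here is an electronic energy at ωB97M-V/def2-TZVP on geometries from B3LYP-D3(BJ)/def2-SVP in the gas phase, and a barrier is counted from the separated molecules. The calculation gives a barrier in electronic energy above the separated molecules at ωB97M-V/def2-TZVP//B3LYP-D3(BJ)/def2-SVP in the gas phase that comes to 4.8 kcal/mol. On this climb, the blind forecast of 7.0 kcal/mol for the barrier in electronic energy above the separated molecules at ωB97M-V/def2-TZVP//B3LYP-D3(BJ)/def2-SVP in the gas phase came out 2.2 kcal/mol too high.

We can now walk along the kinds of energy, one at a time. The first stop is a barrier in electronic energy with zero-point energy above the separated molecules at ωB97M-V/def2-TZVP//B3LYP-D3(BJ)/def2-SVP in the gas phase that comes to 5.8 kcal/mol. Next on the board we put a barrier in enthalpy above the separated molecules at ωB97M-V/def2-TZVP//B3LYP-D3(BJ)/def2-SVP in the gas phase that comes to 5.5 kcal/mol. The harmonic treatment then brings us to a barrier in free energy (harmonic, 1 atm) above the separated molecules at ωB97M-V/def2-TZVP//B3LYP-D3(BJ)/def2-SVP in the gas phase that comes to 17.7 kcal/mol. With the low modes handled separately, we write down a barrier in free energy (low modes after Grimme, 1 atm) above the separated molecules at ωB97M-V/def2-TZVP//B3LYP-D3(BJ)/def2-SVP in the gas phase that comes to 18.4 kcal/mol.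

The standard state fixes the reference amount of each species that a free energy refers to, a pressure for a gas and a concentration for a dissolved species. On the molar reference, the harmonic treatment has a barrier in free energy (harmonic, 1 M) above the separated molecules at ωB97M-V/def2-TZVP//B3LYP-D3(BJ)/def2-SVP in the gas phase that comes to 15.8 kcal/mol. Its partner with the treated low modes is a barrier in free energy (low modes after Grimme, 1 M) above the separated molecules at ωB97M-V/def2-TZVP//B3LYP-D3(BJ)/def2-SVP in the gas phase that comes to 16.6 kcal/mol.

Now we turn to where the step leads. The step ends with a -68.6 kcal/mol reaction energy in electronic energy between the minima at the two ends of the path at ωB97M-V/def2-TZVP//B3LYP-D3(BJ)/def2-SVP in the gas phase. The geometry level has a -69.0 kcal/mol reaction energy in electronic energy between the minima at the two ends of the path at B3LYP-D3(BJ)/def2-SVP in the gas phase. We also note a -70.7 kcal/mol reaction energy in electronic energy between the separate, relaxed molecules of the two sides at ωB97M-V/def2-TZVP//B3LYP-D3(BJ)/def2-SVP in the gas phase. The blind forecast of -50.0 kcal/mol for the reaction energy in electronic energy between the separate, relaxed molecules of the two sides at ωB97M-V/def2-TZVP//B3LYP-D3(BJ)/def2-SVP in the gas phase came out 20.7 kcal/mol too high.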